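In `CC(=O)O/[CH:9]=[CH:1]/[CH:2]=[CH:6]/C.c1coc([CH:3]=[O:8])n1>>CC(=O)O[C@@H:9]1[CH:1]=[CH:2][C@H:6](C)[O:8][C@@H:3]1c1ncco1`, an acetoxy group sits on C9 at one end of the diene and a methyl group on C6 at the other, while the aldehyde carbon C3 carries an oxazole ring. C9-C3 forms and C6-O8 forms, and the atoms C9, C1, C2, C6, O8 and C3 close a six-membered ring. C1-C2 rises to a double bond, while C9-C1, C2-C6 and C3-O8 each drop to a single bond. The step drawn here, read from left to right, is a hetero-Diels-Alder reaction of a diene with a heterodienophile. The transition state is endo, with its reacting atoms in a ring of six.

The forecaster reasoned that the acetoxy oxygen would donate into the diene and enrich C6 above all. It expected the electrophilic carbonyl carbon to be the natural partner of C6. It judged the drawn pairing of C9 with C3 to be the less polarised and unfavourable one. The forecaster argued that the oxazole ring would keep the aldehyde a fair electrophile, but that an aldehyde with no acid on its oxygen would remain a modest partner. It concluded that both points should weigh on the barrier of this uncatalysed step. For the overall energy, the forecaster reasoned that two new sigma bonds in place of two pi bonds would be a clear gain. It expected part of that gain to be given back by the lost conjugation of the aldehyde with the oxazole and of the diene with the ester oxygen. It also expected some eclipsing in the new substituted ring to cost energy.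

Unless something else is named, an energy here is an electronic energy at ωB97M-V/def2-TZVP on geometries from B3LYP-D3(BJ)/def2-SVP in the gas phase and a barrier is counted from the separated molecules. The step meets a 21.2 kcal/mol barrier above the separated molecules, in electronic energy at ωB97M-V/def2-TZVP//B3LYP-D3(BJ)/def2-SVP in the gas phase. The blind forecast of 29.0 kcal/mol for the barrier in electronic energy above the separated molecules at ωB97M-V/def2-TZVP//B3LYP-D3(BJ)/def2-SVP in the gas phase was 7.8 kcal/mol too high.

The same structures also serve for other levels. With the saddle point and the minima on both sides kept as optimised at B3LYP-D3(BJ)/def2-SVP, the barrier in electronic energy above the separated molecules in the gas phase comes to 14.9 kcal/mol at B3LYP-D3(BJ)/def2-SVP, 18.6 kcal/mol at PBE0-D3(BJ)/def2-TZVP, 24.4 kcal/mol at ωB97X-D/def2-TZVP and 21.2 kcal/mol at ωB97M-V/def2-TZVP. Two shifts can be read against the starting level of the geometries. Set against B3LYP-D3(BJ)/def2-SVP, PBE0-D3(BJ)/def2-TZVP//B3LYP-D3(BJ)/def2-SVP raises the barrier, counted from the separated molecules, by 3.7 kcal/mol; both barriers are in electronic energy in the gas phase. Set against B3LYP-D3(BJ)/def2-SVP, ωB97X-D/def2-TZVP//B3LYP-D3(BJ)/def2-SVP raises the barrier, counted from the separated molecules, by 9.5 kcal/mol; both barriers are in electronic energy in the gas phase.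

The path leads on to the ring. The step ends with a -19.4 kcal/mol reaction energy between the minima at the two ends of the path, in electronic energy at ωB97M-V/def2-TZVP//B3LYP-D3(BJ)/def2-SVP in the gas phase. The calculation also has a -14.1 kcal/mol reaction energy between the minima at the two ends of the path, in electronic energy at B3LYP-D3(BJ)/def2-SVP in the gas phase. The step also carries a -25.3 kcal/mol reaction energy between the separate, relaxed molecules of the two sides, in electronic energy at ωB97M-V/def2-TZVP//B3LYP-D3(BJ)/def2-SVP in the gas phase. The blind forecast of -16.0 kcal/mol for the reaction energy in electronic energy between the separate, relaxed molecules of the two sides at ωB97M-V/def2-TZVP//B3LYP-D3(BJ)/def2-SVP in the gas phase was 9.3 kcal/mol too high.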